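`Fc1ccc([C:4]#[CH:2])cc1.C[S:6][OH:7]`

The alkyne carbon C4 carries a para-fluorophenyl ring, and its neighbour C2 is the terminal carbon, with one hydrogen of its own. In the partner molecule, S6 carries a methyl group and O7, and O7 carries H7. The step as drawn is `Fc1ccc([C:4]#[CH:2])cc1.C[S:6][OH:7]>>C[S@:6]([C:4](c1ccc(F)cc1)=[CH2:2])=[O:7]`. The step drawn here, read from left to right, is a syn addition of a sulfenic acid to an alkyne over five centres, giving the vinyl sulfoxide. On the left stand two separate molecules, the aryl alkyne and the sulfenic acid; on the right stands one molecule, the vinyl sulfoxide, which holds every atom of both. Two bonds are new on the product side: C2-H7 and C4-S6. One bond is gone: O7-H7, as H7 passes from O7 to C2. The C2-C4 link is drawn triple on the left and double on the right. The sulfur-oxygen bond is drawn single on the left and double on the right. In the product, C4 bears the ring, C2 and S6, with no hydrogen on it. C2 has become a methylene end, its original hydrogen now beside the former H7. S6 bears the methyl group, C4 and O7, and is drawn as a stereocentre with a defined configuration. O7 is bound to S6 alone. Only the level of the energy changes: the geometries are those of B3LYP-D3(BJ)/def2-SVP; all energies are electronic energies in the gas phase; a reaction energy is the difference between the separate, relaxed molecules of the two sides. This step's reaction energy is -28.1 kcal/mol at M06-2X/def2-TZVP and -31.1 kcal/mol at ωB97M-V/def2-TZVP, a shift of -3.0 kcal/mol. In this class, with 289 steps counted, the shift has a median of -2.9 kcal/mol, eight of ten from -3.4 kcal/mol to -2.6 kcal/mol; this step is among those counted and lies inside that span. On a further step of the class, take 2.9 kcal/mol off its reaction energy at M06-2X/def2-TZVP to estimate the one at ωB97M-V/def2-TZVP, with a margin of 0.5 kcal/mol, that span's farthest reach from its median; it is the shift's spread that the margin measures: how near either level comes to the true value is another matter. This step by the rule: -28.1 kcal/mol less 2.9 kcal/mol comes to -31.0 kcal/mol; the calculation at ωB97M-V/def2-TZVP has -31.1 kcal/mol, a gap of 0.1 kcal/mol, inside the margin.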